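Question: in the step `[H]/N=[C:8](\[N:9](C)N)[N:5](C)[CH3:2]>>C[N:9](N)[CH3:2].C[N:5]=[C:8]=N`, which bonds change, what does the saddle point look like, and how high is the barrier?

The reactant `[H]/N=[C:8](/[N:5](C)[CH3:2])[N:9](C)N` has one central carbon, C8, that carries three nitrogen atoms. One is an imino nitrogen with a hydrogen on it. The second is N5, which bears two methyl groups, and one of these is C2. The third is N9, which bears a methyl group and an amino group. The products are `C[N:9]([CH3:2])N` and `C[N:5]=[C:8]=N`. Setting the two sides next to each other gives the list of changes. C2-N9 forms. C2-N5 breaks. N9-C8 breaks. N5-C8 rises to a double bond, so C8 in the product holds two cumulated double bonds. The four reacting atoms C2, N5, C8 and N9 make up a ring of four atoms at the transition state, with the methyl carbon placed between the two nitrogen atoms.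

What would one say from the structures alone? The forecaster pictured a displacement at the methyl carbon in which the small ring would forbid a backside approach. It reasoned that the migrating carbon would be only weakly held by both nitrogen atoms. The forecaster thought that N9 would have to give up its conjugation with the rest of the molecule while the cumulated product was not yet there to pay for it. Some help was expected from the push of the imino nitrogen and N5 toward the new double bonds, and the amino group on N9 was expected to make that nitrogen a stronger nucleophile. The forecaster reasoned that N5 would be pushed off its methyl group as its double bond to C8 develops, so it expected the cleavage of the old methyl bond to be further along than the making of the new one. It expected the old bond to be stretched and the new one to be still a little longer. The barrier was expected to be high.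

Now the geometry. The calculation gives 2.06 Å for C2-N9 and 2.15 Å for C2-N5 and 1.50 Å for N9-C8 at the transition state. For the new bond, the forecast of 2.15 Å for C2-N9 came out 0.09 Å too long, which counts as a hit. For the old one, the forecast of 2.05 Å for C2-N5 came out 0.10 Å too short, which counts as a hit. However, the guess that the new bond would be the longer of the two did not hold.

How far has each bond come? A word on the measures: the charges are IAO charges and the bond orders are of Wiberg's kind, in the IAO basis, at B3LYP-D3(BJ)/def2-SVP on the data set's geometries. The calculation finds that C2-N5 has made 59% of its change in bond order at the transition state, and that C2-N9 has made 43% of its change in bond order. On these two bonds: the blind forecast that C2-N5 would be further along than C2-N9 at the transition state has the numbers leaning in its favour: they put C2-N5 ahead, though not by enough on every measure for a firm call. For the bond between the hydrazine nitrogen and the central carbon, N9-C8 has made 24% of its change in bond order at the transition state. Among the two breaking bonds, at the transition state, C2-N5 is further along than N9-C8. The bond that becomes a double bond shows a bond order of 1.38 for N5-C8 at the transition state. As to where the transition state stands between the two sides, the saddle point is central.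

Only now the energies, and the convention is this: barriers are counted from the reactant as the data set optimised it on its own; unless something else is named they are given in electronic energy, in the gas phase, at B3LYP-D3/TZVP. The energies are the RGD1 data set's own, at B3LYP-D3/TZVP; the set assigned the saddle point to this reaction with a trained classifier and reports no path followed from it at a DFT level; bond orders and charges are ours, at B3LYP-D3(BJ)/def2-SVP on the data set's geometries. The calculation gives a 78.3 kcal/mol barrier in electronic energy at B3LYP-D3/TZVP in the gas phase (above the reactant as the data set optimised it on its own). On this point, the blind forecast of 47.0 kcal/mol for the barrier in electronic energy at B3LYP-D3/TZVP in the gas phase (above the reactant as the data set optimised it on its own) came out 31.3 kcal/mol too low. For the two sides the calculation gives a reaction energy of 19.2 kcal/mol in electronic energy at B3LYP-D3/TZVP in the gas phase (between the molecules of the two sides, each as the data set optimised it on its own). For the way back it gives a reverse barrier of 59.1 kcal/mol in electronic energy at B3LYP-D3/TZVP in the gas phase (above the separate products, each as the data set optimised it on its own).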